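Bonds to make and break, label by label, in `O[c:5]1[n:3]o[cH:9][cH:7]1>>O[C:5]1=[CH:7][CH:9]2O[N:3]12`. The steps of one class all share one pattern of changing bonds between the same elements; in this step a carbon-nitrogen bond forms, an aromatic carbon-carbon bond becomes a double bond, an aromatic carbon-carbon bond becomes a single bond, an aromatic carbon-nitrogen bond becomes a single bond, an aromatic carbon-oxygen bond becomes a single bond and an aromatic nitrogen-oxygen bond becomes a single bond; the members are steps that start from one molecule, taken from two public data sets and computed anew. For the class it counts which bonds change and which of them share an atom, nothing else in the molecule; no member has more than 10 non-hydrogen atoms.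

The starting molecule is a hydroxyisoxazole, a five-membered ring that runs C5, N3, the ring oxygen, C9, C7 and back to C5. C5 carries the hydroxyl group, while N3 carries no hydrogen. C9 and C7 carry one hydrogen each. Written with localised bonds, the ring has one double bond at C5-N3 and another at C9-C7, with C5-C7 as the single bond joining them. N3 and C9 stand on either side of the ring oxygen and share no bond in the drawing. The one new bond is C9-N3, which forms across the ring. C9-C7 drops to a single bond, C5-N3 drops to a single bond, and C5-C7 rises to a double bond. Nothing leaves and nothing is added, so the product is an isomer of the starting molecule. It is a fused pair of rings: C9-N3 is the shared edge of a new three-membered ring with the oxygen and a new four-membered ring with C5 and C7. N3 now bears three ring bonds, to C5, C9 and the oxygen. C9 is a saturated carbon bearing N3, C7, the oxygen and its hydrogen. C5 and C7 are the ends of the double bond, with the hydroxyl group on C5.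

The geometries come from B3LYP-D3(BJ)/def2-SVP; the barriers, electronic energies in the gas phase, count from the minimum at the reactant end of the path. At B3LYP/def2-SVP this step's barrier is 96.3 kcal/mol, at B3LYP-D3(BJ)/def2-SVP 96.8 kcal/mol: a move by +0.5 kcal/mol. Among the 33 steps of its class computed alike the median move is +0.4 kcal/mol; between 0.0 kcal/mol and +0.7 kcal/mol lie eight of ten: this step lies inside that span. In the median the class hardly moves, by +0.4 kcal/mol: what matters is the allowance; for a next step computed alike expect the barrier at B3LYP-D3(BJ)/def2-SVP within 0.4 kcal/mol of its barrier at B3LYP/def2-SVP plus the class's median: in the class itself that held for eight of ten or more of the steps. Taken as it is, this step's barrier at B3LYP/def2-SVP misses the one at B3LYP-D3(BJ)/def2-SVP by 0.5 kcal/mol; the sum with the median, 96.7 kcal/mol, is 0.1 kcal/mol off, within the allowance. This step is one of the 33 steps counted.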